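Which bonds have to be made and broken in `C[C:12]1=[CH:5][CH2:9][CH2:7][CH:3]=[C:1]1F.Cl[C:8]#[CH:11]>>C[c:12]1[cH:5][cH:9][cH:7][cH:3][c:1]1F.Cl[CH:8]=[CH2:11]`? H9-C9 and C7-H7 break, and H9-C11 and H7-C8 form. As drawn, from left to right, this step is a transfer of two hydrogens from a cyclohexadiene to an alkyne, drawn as one step. What can be read off the drawing? The six-membered ring of `C[C:12]1=[CH:5][CH2:9][CH2:7][CH:3]=[C:1]1F` carries a methyl group on C12 and fluorine on C1, and the two hydrogens sit on the neighbouring ring carbons C9 and C7. In `[CH:11]#[C:8]Cl` chlorine stands on C8, and C11 is the end carbon. H9 goes to C11 and H7 goes to C8, leaving `Cc1ccccc1F` and `C=CCl`.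

A sceptic asks next where any number for this step comes from. The saddle point and the minima on both sides were optimised at B3LYP-D3(BJ)/def2-SVP, and every other level named here is a single point on those geometries. That leaves open questions. How high is the barrier at the level of the optimisation? What does a new basis set do to that number? What does a new functional do?

Before any energy, one convention: the setting, unless another is named: electronic energy, B3LYP-D3(BJ)/def2-SVP, the gas phase, with a barrier measured from the separated molecules.

Start with the height of the climb, for which the calculation finds a barrier of 22.0 kcal/mol at B3LYP-D3(BJ)/def2-SVP in the gas phase, in electronic energy, above the separated molecules. And how do the two sides of the step stand against each other? The answer is a reaction energy of -60.9 kcal/mol at B3LYP-D3(BJ)/def2-SVP in the gas phase, in electronic energy, between the separate, relaxed molecules of the two sides.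

Now the basis set alone is new. The single point at the next level yields a barrier of 25.4 kcal/mol at B3LYP-D3(BJ)/def2-TZVP//B3LYP-D3(BJ)/def2-SVP in the gas phase, in electronic energy, above the separated molecules. For the two sides it yields a reaction energy of -60.2 kcal/mol at B3LYP-D3(BJ)/def2-TZVP//B3LYP-D3(BJ)/def2-SVP in the gas phase, in electronic energy, between the separate, relaxed molecules of the two sides. How large is the shift? From B3LYP-D3(BJ)/def2-SVP to B3LYP-D3(BJ)/def2-TZVP//B3LYP-D3(BJ)/def2-SVP the barrier, counted from the separated molecules, rises by 3.4 kcal/mol; both barriers are in electronic energy in the gas phase.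

What if the basis set of the optimisation stays and the functional is new? The computed value here is a barrier of 19.8 kcal/mol at PBE0-D3(BJ)/def2-SVP//B3LYP-D3(BJ)/def2-SVP in the gas phase, in electronic energy, above the separated molecules. The step as a whole carries a reaction energy of -60.9 kcal/mol at PBE0-D3(BJ)/def2-SVP//B3LYP-D3(BJ)/def2-SVP in the gas phase, in electronic energy, between the separate, relaxed molecules of the two sides. Again the shift has to be stated: from B3LYP-D3(BJ)/def2-SVP to PBE0-D3(BJ)/def2-SVP//B3LYP-D3(BJ)/def2-SVP the barrier, counted from the separated molecules, falls by 2.2 kcal/mol; both barriers are in electronic energy in the gas phase.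

One functional remains, and it comes with two basis sets. With the first of them, the calculation arrives at a barrier of 31.5 kcal/mol at M06-2X/6-311+G(d,p)//B3LYP-D3(BJ)/def2-SVP in the gas phase, in electronic energy, above the separated molecules. Its figure for the two sides is a reaction energy of -57.3 kcal/mol at M06-2X/6-311+G(d,p)//B3LYP-D3(BJ)/def2-SVP in the gas phase, in electronic energy, between the separate, relaxed molecules of the two sides. What is the shift this time? From B3LYP-D3(BJ)/def2-SVP to M06-2X/6-311+G(d,p)//B3LYP-D3(BJ)/def2-SVP the barrier, counted from the separated molecules, rises by 9.5 kcal/mol; both barriers are in electronic energy in the gas phase.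

The second basis set is the last thing to check. The single point there comes to a barrier of 32.8 kcal/mol at M06-2X/def2-TZVP//B3LYP-D3(BJ)/def2-SVP in the gas phase, in electronic energy, above the separated molecules. For the two sides it comes to a reaction energy of -56.1 kcal/mol at M06-2X/def2-TZVP//B3LYP-D3(BJ)/def2-SVP in the gas phase, in electronic energy, between the separate, relaxed molecules of the two sides. One shift is still owed: from B3LYP-D3(BJ)/def2-SVP to M06-2X/def2-TZVP//B3LYP-D3(BJ)/def2-SVP the barrier, counted from the separated molecules, rises by 10.8 kcal/mol; both barriers are in electronic energy in the gas phase.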